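`CC(N)(O[CH:1](C)C)[C:7](C)=[O:10]>>CC1(N)O[C:1](C)(C)[C:7]1(C)[OH:10]` is the first reaction. `[H]/[N:5]=[C:6](/C)[C:8](N)=[C:12](C)C>>C[C:12]1(C)[C:8]2(N)[NH:5][C:6]21C` is the second reaction. Which barrier stands higher, that of the keto ether closing to a four-membered ether ring or that of the amino imine closing to two fused three-membered rings, and how wide is the gap between them in electronic energy and in free energy?

I start with the keto ether on the left of the first arrow. I read it from the ketone outward. C7 carries the double bond to O10 and one methyl group. Its remaining bond goes to a carbon with no label. I call that carbon the hub. The hub carries four things: C7, a methyl group, an amino group and an ether oxygen. Beyond the ether oxygen sits an isopropyl group. C1 is the isopropyl carbon bonded to that oxygen. C1 carries two methyl groups and one hydrogen, H1. So the molecule has a ketone, an ether and a primary amine. It has no ring.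

Now the right side of that arrow. I trace the ring atom by atom. The hub is bonded to the ether oxygen. The oxygen is bonded to C1. C1 is bonded to C7. C7 is bonded back to the hub. That makes four ring atoms, one of them oxygen: an oxetane. The hub still has its methyl and amino groups. C1 now carries two methyl groups and no hydrogen. C7 carries its methyl group and a hydroxyl group. O10 is the hydroxyl oxygen, and H1 is its hydrogen.

What changes? C1-C7 forms. That is the bond that shuts the ring. C1-H1 breaks. O10-H1 forms. C7-O10 drops to a single bond. I tally it: two bonds form, one breaks, one drops to a single bond. H1 ends on the atom that was the ketone oxygen. The ketone is gone. A tertiary alcohol and a four-membered ring stand in its place. In the calculation the reacting atoms C1, H1, O10 and C7 form a ring of four atoms at the saddle point. No bond at the hub is on my list of changes.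

Next comes the amino imine on the left of the second arrow. I read it from the nitrogen end. N5 carries one hydrogen and a double bond to C6. C6 carries a methyl group and a single bond to C8. C8 carries an amino group and a double bond to C12. C12 carries two methyl groups. So two double bonds sit side by side, one between carbon and nitrogen, one between two carbons. An amino group on a carbon of a double bond makes this an enamine as well. There is no ring here either, and no oxygen at all.

Now the right side of the second arrow. I trace the rings. C6 and C8 remain neighbours. N5 is bonded to both of them. C12 is bonded to both of them too. That gives two three-membered rings with C6 and C8 as their shared atoms. One ring is C6, C8 and N5, with a nitrogen in it. The other is C6, C8 and C12, all carbon. N5 keeps its hydrogen. C6 keeps its methyl group. C8 keeps its amino group. C12 keeps its two methyl groups.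

What changes here? C6-C12 forms. C8-N5 forms. C6-N5 drops to a single bond. C8-C12 drops to a single bond. I tally it: two bonds form, none breaks, two drop to single bonds. The pairing is crossed. N5 reaches over to C8, and C12 reaches over to C6. Both double bonds are gone, and two rings stand in their place. In the calculation the reacting atoms C6, C12, C8 and N5 form a ring of four atoms at the saddle point.

I put the two drawings side by side. Each one makes rings out of an open chain. Each one has a ring of four reacting atoms at its saddle point. Each one forms two bonds. The keto ether gives one ring, the amino imine two. The keto ether gives up one double bond, the amino imine both of its own. The keto ether has ten heavy atoms, the amino imine eight. The keto ether brings two oxygens and one nitrogen, the amino imine two nitrogens. Both bear methyl groups and an amino group.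

Across the two drawings, one or more of the bonds that form or break in the first reaction end at a hydrogen atom, in the second reaction none does; both start from one molecule and end as one; the two are paired because their electronic barriers lie within 5.0 kcal/mol, their heavy atoms within three, they share no molecule and are not of one class. The level is ωB97M-V/def2-TZVP on geometries from B3LYP-D3(BJ)/def2-SVP in the gas phase throughout; each barrier is counted from the minimum at the reactant end of the path. A frequency calculation at B3LYP-D3(BJ)/def2-SVP gives the zero-point and thermal terms; the temperature is 298.15 K. For the first reaction, in kcal/mol: 82.5 in electronic energy, 78.7 with zero-point energy, 78.4 as an enthalpy, 79.8 as a free energy (harmonic, 1 atm), 79.2 as a free energy (low modes after Grimme, 1 M). For the second reaction, in kcal/mol: 78.0 in electronic energy, 75.9 with zero-point energy, 75.6 as an enthalpy, 76.9 as a free energy (harmonic, 1 atm), 76.5 as a free energy (low modes after Grimme, 1 M).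

The left side of each drawing shows one structure alone. A move of the standard state from 1 atm to 1 M changes neither free-energy barrier: one species goes in and one saddle point comes out in each reaction. The low modes' treatment after Grimme moves the first reaction's barrier by -0.6 and the second's by -0.4 kcal/mol in the last step, apart from the standard state.

In electronic energy the first reaction's barrier is the higher by 4.5 kcal/mol, in free energy (low modes after Grimme, 1 M) by 2.7 kcal/mol: the gap has shrunk by 1.8 kcal/mol. Zero-point energy gives -1.7, the step to enthalpy 0.0, the step to free energy +0.1 and the last step -0.2 kcal/mol to the first reaction's barrier less the second's: in sum -1.8 kcal/mol, from +4.5 kcal/mol in electronic energy to +2.7 kcal/mol in free energy (low modes after Grimme, 1 M); a plus raises the first reaction's barrier against the second's. No other step moves the gap as far as zero-point energy does; in 74 of every 100 pairs of this kind (a hydrogen at the changing bonds in one reaction alone; both from one molecule to one) drawn as this one is, computed alike, in which one step leads at all, the same step leads. With zero-point energy the first reaction's barrier changes by -3.8 and the second reaction's by -2.1 kcal/mol: the lower step, by 1.7 kcal/mol, is the first reaction's.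

C1-H1 is the bond that breaks, and it sits on the isopropyl carbon bonded to the ether oxygen of the keto ether. In the calculation, above 2,500 cm-1 the first reaction has fifteen modes in the reactant and fourteen at the saddle point, the second twelve and twelve; in both the first count equals the number of bonds to hydrogen atoms; C1-H1, the one bond to hydrogen that breaks in the first reaction, stands beside one such mode that is missing at its saddle point; the second reaction has no bond to hydrogen that breaks and keeps every such mode. With the bonds to hydrogen set apart from everything else, the modes above 2,500 cm-1 move the first reaction's barrier by -4.4 and the second's by -0.3 kcal/mol: the first reaction's part is the lower by 4.1 kcal/mol; all other modes together move the first's by +0.6 and the second's by -1.8 kcal/mol. Back on my keto ether and my amino imine, in this pair, as in 79 of 100 of its kind, the lower zero-point step is that of the reaction with a hydrogen among the atoms whose bonds form or break; here every pair of the kind is counted, whichever step leads, and only the two zero-point steps are compared. The modes above 2,500 cm-1 are the stretches of the bonds to hydrogen; in the first reaction the hydrogen whose bond breaks has no such stretch at the saddle point, and that stretch's zero-point energy comes off the barrier; of the 4.1 kcal/mol that the modes above 2,500 cm-1 put between the two zero-point steps, all other modes together take back 2.4 kcal/mol.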